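`C/[N:5]=[N+:3](\C)[N-:7]C(=O)C(F)(F)F.c1ccc([C:9]#[CH:4])nc1>>C[N:5]1[N:3](C)[N:7](C(=O)C(F)(F)F)[CH:4]=[C:9]1c1ccccn1`

`C/[N:5]=[N+:3](\C)[N-:7]C(=O)C(F)(F)F.CC(C)[C:9]#[CH:4]>>CC(C)[C:9]1=[CH:4][N:7](C(=O)C(F)(F)F)[N:3](C)[N:5]1C`

The pair shown is made of two reactions of a single class: from left to right as drawn, a 1,3-dipolar cycloaddition of an azimine to an alkyne each time.

One group differs between the two drawings: C9 of the alkyne bears a 2-pyridyl ring in the 2-pyridyl member and an isopropyl group in the isopropyl member. On the left-hand side of each reaction stand two separate molecules. One is the azimine, a chain of three nitrogens, N5, N3 and N7, with a methyl group on N5, a methyl group and a positive charge on N3, and a trifluoroacetyl group and a negative charge on N7. The other is a terminal alkyne, with hydrogen on C4 and the varied group on C9. On the right-hand side of each stands one neutral molecule, built on a ring of five atoms: N5, N3, N7, C4 and C9. For both members, the right-hand side has two bonds that the left-hand side lacks: N5-C9 forms and N7-C4 forms, closing the ring. The double bond N5-N3 drops to a single bond, and the triple bond C9-C4 is a double bond on the right-hand side. The charges on N3 and N7 are gone. The varied group stands directly on C9, an atom whose bonds change: the alkyne carbon on the left, the ring carbon bonded to N5 on the right. In the 2-pyridyl member, the pyridine nitrogen lies two bonds from C9. In the isopropyl member, two methyl groups stand on the carbon bonded to C9.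

Reactants and products keep the structures optimised at B3LYP-D3(BJ)/def2-SVP, at whichever level their energy is computed; for both members the reaction energy is taken between the separate, relaxed molecules of the two sides, right-hand side less left-hand side; lower means more negative or less positive, and a lower member is named only where the two differ by more than 1.0 kcal/mol; the reaction energies compared are electronic ones, for the gas phase.

At B3LYP-D3(BJ)/def2-SVP the 2-pyridyl member shows a reaction energy of -68.9 kcal/mol, the isopropyl member one of -65.0 kcal/mol; the difference comes to 3.9 kcal/mol, and the lower value belongs to the 2-pyridyl member.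

At ωB97M-V/def2-TZVP, -65.4 kcal/mol is computed as the reaction energy of the 2-pyridyl member, -61.8 kcal/mol as that of the isopropyl member; the two differ by 3.6 kcal/mol, with the 2-pyridyl member the lower.

On paper, the isopropyl member's reaction forwards and the 2-pyridyl member's backwards add up to an exchange, whose energy is the isopropyl member's reaction energy less the 2-pyridyl member's.

The shifts from B3LYP-D3(BJ)/def2-SVP to ωB97M-V/def2-TZVP are +3.5 kcal/mol (the 2-pyridyl member) and +3.2 kcal/mol (the isopropyl member); the difference between the two changes by 0.3 kcal/mol, from +3.9 kcal/mol to +3.6 kcal/mol.

From 377 reactions of this class 570 pairs were formed and counted: a reaction energy shifts by 1.6 kcal/mol in the median, a difference by 1.1 kcal/mol (sizes only); eight in ten differences change by 2.0 kcal/mol at most; for the 447 pairs that can be ranked at B3LYP-D3(BJ)/def2-SVP, the ranking at ωB97M-V/def2-TZVP is the same in 417, reversed in 1 and too close to call in 29; that count includes this pair.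

If a further pair from the class is to be judged, carry the difference at B3LYP-D3(BJ)/def2-SVP over unchanged; eight times out of ten the difference at ωB97M-V/def2-TZVP lies within 2.0 kcal/mol of that; in 417 of the 447 ranked pairs the lower member stays the same; the 1.1 kcal/mol of a difference compares with 1.6 kcal/mol for a reaction energy on its own: larger, though not double; agreement between the two settings is counted; the accuracy of either level is a separate matter.

Held against that rule, this pair's difference changes by 0.3 kcal/mol, within the rule's 2.0 kcal/mol; the ranking is the same both times: the 2-pyridyl member lies lower at B3LYP-D3(BJ)/def2-SVP and at ωB97M-V/def2-TZVP.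

How often such an estimate holds was counted on some computed cases of the class; for further cases it may hold less often.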